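In `C[SiH:1](C)[C:4](c1cc(F)cc(F)c1)=[O:2]>>C[SiH:1](C)[O:2][C:4]c1cc(F)cc(F)c1`, Si1-O2 has to form and Si1-C4 has to break. C4-O2 drops to a single bond. Si1 keeps its two methyl groups and its hydrogen, and the difluorophenyl ring stays on C4 on both sides of the arrow. C4 ends up bonded to that ring and to O2 alone.

As drawn, from left to right, this step is a 1,2-shift of silicon from carbon to oxygen in an acylsilane.

I want a barrier for this step, and each barrier comes with a level, so I note the level beside every number. How high is the saddle point between these two structures? How far apart are the numbers from one level to the next? And where does the product end up? The saddle point and the minima on both sides were optimised at B3LYP-D3(BJ)/def2-SVP, and every other level in this account is a single point on those geometries.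

For the numbers, unless something else is named, an energy here is an electronic energy at B3LYP-D3(BJ)/def2-SVP in the gas phase, and a barrier is counted from the reactant at its lowest located minimum. The climb to the saddle point comes out as a 36.8 kcal/mol barrier at B3LYP-D3(BJ)/def2-SVP in the gas phase, in electronic energy, above the reactant at its lowest located minimum. Changing the basis set alone gives a 34.6 kcal/mol barrier at B3LYP-D3(BJ)/6-31G(d)//B3LYP-D3(BJ)/def2-SVP in the gas phase, in electronic energy, above the reactant at its lowest located minimum. The next single point has a 32.4 kcal/mol barrier at PBE0-D3(BJ)/def2-TZVP//B3LYP-D3(BJ)/def2-SVP in the gas phase, in electronic energy, above the reactant at its lowest located minimum. After that stands a 34.1 kcal/mol barrier at M06-2X/6-311+G(d,p)//B3LYP-D3(BJ)/def2-SVP in the gas phase, in electronic energy, above the reactant at its lowest located minimum. Then comes a 36.8 kcal/mol barrier at ωB97X-D/def2-SVP//B3LYP-D3(BJ)/def2-SVP in the gas phase, in electronic energy, above the reactant at its lowest located minimum. The series closes with a 29.9 kcal/mol barrier at ωB97M-V/def2-TZVP//B3LYP-D3(BJ)/def2-SVP in the gas phase, in electronic energy, above the reactant at its lowest located minimum.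

Now the product end of the step, with the levels taken in the same order. The geometry's own level gives a 30.6 kcal/mol reaction energy at B3LYP-D3(BJ)/def2-SVP in the gas phase, in electronic energy, between the reactant and the product, each at its lowest located minimum. The change of basis set gives a 30.1 kcal/mol reaction energy at B3LYP-D3(BJ)/6-31G(d)//B3LYP-D3(BJ)/def2-SVP in the gas phase, in electronic energy, between the reactant and the product, each at its lowest located minimum. The next single point has a 28.9 kcal/mol reaction energy at PBE0-D3(BJ)/def2-TZVP//B3LYP-D3(BJ)/def2-SVP in the gas phase, in electronic energy, between the reactant and the product, each at its lowest located minimum. After that stands a 26.0 kcal/mol reaction energy at M06-2X/6-311+G(d,p)//B3LYP-D3(BJ)/def2-SVP in the gas phase, in electronic energy, between the reactant and the product, each at its lowest located minimum. Then comes a 31.3 kcal/mol reaction energy at ωB97X-D/def2-SVP//B3LYP-D3(BJ)/def2-SVP in the gas phase, in electronic energy, between the reactant and the product, each at its lowest located minimum. The series closes with a 24.1 kcal/mol reaction energy at ωB97M-V/def2-TZVP//B3LYP-D3(BJ)/def2-SVP in the gas phase, in electronic energy, between the reactant and the product, each at its lowest located minimum.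

Back to the barrier, since that is the number I carry into a plan, with each single point now set against the level of the geometry. Beginning again with the change of basis set, with B3LYP-D3(BJ)/def2-SVP as the reference, B3LYP-D3(BJ)/6-31G(d)//B3LYP-D3(BJ)/def2-SVP gives a barrier, counted from the reactant at its lowest located minimum, that is 2.2 kcal/mol lower, in electronic energy in the gas phase. For the next single point, with B3LYP-D3(BJ)/def2-SVP as the reference, PBE0-D3(BJ)/def2-TZVP//B3LYP-D3(BJ)/def2-SVP gives a barrier, counted from the reactant at its lowest located minimum, that is 4.4 kcal/mol lower, in electronic energy in the gas phase. Moving along the series, with B3LYP-D3(BJ)/def2-SVP as the reference, M06-2X/6-311+G(d,p)//B3LYP-D3(BJ)/def2-SVP gives a barrier, counted from the reactant at its lowest located minimum, that is 2.7 kcal/mol lower, in electronic energy in the gas phase. For the fifth entry, from B3LYP-D3(BJ)/def2-SVP to ωB97X-D/def2-SVP//B3LYP-D3(BJ)/def2-SVP the barrier, counted from the reactant at its lowest located minimum, moves by 0.0 kcal/mol, which counts as about the same; both barriers are in electronic energy in the gas phase. And for the entry that closes the series, with B3LYP-D3(BJ)/def2-SVP as the reference, ωB97M-V/def2-TZVP//B3LYP-D3(BJ)/def2-SVP gives a barrier, counted from the reactant at its lowest located minimum, that is 6.9 kcal/mol lower, in electronic energy in the gas phase.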